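Which bonds have to change in `C[C:3]#[N+:9][O-:6].CC1(C)CC(C)(C)[C:2]1=[S:8]>>CC1(C)CC(C)(C)[C:2]12[O:6][N:9]=[C:3](C)[S:8]2`, and what margin does the calculation leave for a further step of the class? The step drawn here, read from left to right, is a 1,3-dipolar cycloaddition of a nitrile oxide to a thiocarbonyl group. Two bonds have to form, the new bonds C3-S8 and O6-C2. Nothing is lost outright in the drawing: S8-C2 drops to a single bond, and C3-N9, a triple bond on the left, is a double bond on the right. The left side holds two molecules. In the nitrile oxide, C3 bears a methyl group and is triply bonded to N9, which carries a formal positive charge; O6, bonded to N9, carries a formal negative charge. The thiocarbonyl partner is a four-membered carbon ring in which C2 is double-bonded to S8. Each of the two ring carbons joined to C2 bears two methyl groups, and the ring carbon opposite C2 is a methylene. The right side is one spiro molecule with C2 as the shared atom. Its new five-membered ring runs C2, O6, N9, C3, S8, and C2 now bears O6 and S8 beside its two ring carbons. N9 and O6 carry no formal charge in the product. The energies are electronic, in the gas phase; a reaction energy is the difference between the separate, relaxed molecules of the two sides; both levels are run on one set of geometries, from B3LYP-D3(BJ)/def2-SVP. At B3LYP-D3(BJ)/def2-SVP this step's reaction energy is -38.9 kcal/mol; at ωB97M-V/def2-TZVP it is -45.4 kcal/mol; the shift is -6.5 kcal/mol. Over 71 counted steps of this class, the shift has its median at -7.5 kcal/mol; -9.4 kcal/mol to -6.5 kcal/mol holds eight of ten; this step is among those counted and lies at the upper end of that span. Given a further step of the class, take 7.5 kcal/mol off the value at B3LYP-D3(BJ)/def2-SVP, and the result estimates that step's reaction energy at ωB97M-V/def2-TZVP, allowing 1.9 kcal/mol (how far that span reaches from its median); the margin tells how well the one level can stand in for the other in this class, not how accurate either is. Applied to this step, the rule turns -38.9 kcal/mol into -46.4 kcal/mol (less 7.5 kcal/mol); the value computed at ωB97M-V/def2-TZVP is -45.4 kcal/mol; the difference, 1.0 kcal/mol, is inside the margin.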